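`[Au+:5]<-1(<-[P:4](C(C)(C)C)(C)C(C)(C)C)<-[C:1](c2c([NH2:6])c(-c3oc(n[n:7]3)Nc3ccc(S(=O)(=O)C)cc3)ccc2)#[C:3]1C`

A: On both sides of the step, P4 sits on Au5, a methyl group sits on C3, and the oxadiazole ring holds its amino-linked phenyl ring with the methylsulfonyl group.

B: Here is the step. `[Au+:5]<-1(<-[P:4](C(C)(C)C)(C)C(C)(C)C)<-[C:1](c2c([NH2:6])c(-c3oc(n[n:7]3)Nc3ccc(S(=O)(=O)C)cc3)ccc2)#[C:3]1C>>[Au:5]([C:1]1=[C:3]([NH2+:6]c2c(cccc21)-c1[n:7]nc(o1)Nc1ccc(cc1)S(=O)(=O)C)C)<-[P:4](C(C)(C)C)(C(C)(C)C)C`

A: What happens here is the attack of an ortho heteroatom on an aryl alkyne bound to gold.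

B: What sits on the metal? In the starting complex Au5 carries di-tert-butylmethylphosphine.

A: Both energies and geometries stem from a neural network potential, OrbMol v2.

B: And how do I read the drawing? Arrows in the drawing mark ligand atoms that lend electrons to the metal, and arrows from neighbouring carbons stand for one side-on hold.

A: Which atoms move? As the drawing has it, C3-N6 forms while Au5-C3 breaks. At the start, C1-C3 is the alkyne, and C1 sits on the aryl ring. N6 carries H6 and sits on the neighbouring ring carbon. The oxadiazole ring, with N7, sits on the next ring carbon.

B: At the end, C1, C3, N6 and the aryl carbons between them make a new ring, that of an indole, and N6 carries H6 and another hydrogen. How far has N6 come at the top, and how far has Au5 let go of C3?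

A: C3-N6 is 2.28 Å at the top and 1.51 Å at the finish. Au5-C3 moves from 2.30 Å through 2.73 Å at the top to 3.06 Å.

B: Does Au5 settle onto C1 alone?

A: At the top Au5-C1 comes to 2.11 Å; it is 2.32 Å at the outset and 2.07 Å at the finish. The angle Au5-C1-C3 moves from 74° at the outset to 105° at the top and to 127° at the finish.

B: How much does the alkyne change?

A: At the top C1-C3 comes to 1.26 Å; it is 1.23 Å at the outset and 1.34 Å at the finish.

B: Does the phosphine keep its place?

A: Au5-P4 is 2.30 Å at the outset, 2.31 Å at the top and 2.33 Å at the finish. The angle P4-Au5-C1 is 176° at the top and 179° at the finish.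

B: Does H6 stay near N7?

A: At the outset the distance H6···N7 is 2.0 Å, at the top 2.0 Å, at the finish 2.5 Å.

B: What is the charge of the whole? The complex holds one positive charge overall, and the counterion was left out.

A: And the energies? OrbMol v2 approximates ωB97M-V/def2-TZVPD, and a small network trained at this level on similar steps corrected the electronic energies.

B: Zero-point energy is left out of the electronic energies.

A: Energies are gas-phase electronic energy, counted from the first minimum.

B: The step climbs over an activation barrier of 18.1 kcal/mol.

A: The barrier rests on one initial conformer.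

B: The second minimum sits 6.5 kcal/mol below the first.

A: The other steps of the cycle were not computed.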